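How high is the barrier for `C[c:6]1[n:4][cH:7][cH:1][n:10][n:5]1.CS[CH:2]=[CH2:11]>>CS[C@H:2]1[C@H:1]2[CH:7]=[N:4][C@:6](C)([N:5]=[N:10]2)[CH2:11]1`, and how far does that number depend on the level of theory?

Start with the bonds. Two new bonds have to form: C6-C11 and C1-C2. C6 is the ring carbon that bears the methyl group, and C1 is the ring carbon between C7 and N10 that bears a hydrogen. C11 is the methylene end of the alkene, and C2 is the alkene carbon that bears the methylthio group. No bond is lost outright. C11-C2 drops to a single bond, and so do C6-N5, N10-C1, C6-N4 and C7-C1. N5-N10 rises to a double bond, and N4-C7 rises to a double bond. Read the product as a bicycle: C6 and C1 are its bridgeheads, and three bridges of two atoms each link them, namely N5 and N10, N4 and C7, and C11 and C2.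

As drawn, from left to right, this step is a Diels-Alder reaction of an azine with an alkene.

The saddle point of this step and the minima on both sides were optimised at B3LYP-D3(BJ)/def2-SVP in the gas phase. Every other level in this answer is a single point on those geometries. How high does the saddle point stand above the two separated molecules? What energy lies between the two sides of the reaction? And what becomes of each number at another level?

Unless something else is named, an energy here is an electronic energy at B3LYP-D3(BJ)/def2-SVP in the gas phase, and a barrier is counted from the separated molecules. For this step the calculation finds a barrier in electronic energy above the separated molecules at B3LYP-D3(BJ)/def2-SVP in the gas phase that comes to 17.4 kcal/mol. Between the two sides stands a reaction energy in electronic energy between the separate, relaxed molecules of the two sides at B3LYP-D3(BJ)/def2-SVP in the gas phase that comes to -12.1 kcal/mol.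

Now take the other levels one at a time, the dispersion term and then the basis set. Next comes B3LYP/def2-SVP, the level with the dispersion term taken off. Here the step has a barrier in electronic energy above the separated molecules at B3LYP/def2-SVP//B3LYP-D3(BJ)/def2-SVP in the gas phase that comes to 28.3 kcal/mol. The two sides are separated by a reaction energy in electronic energy between the separate, relaxed molecules of the two sides at B3LYP/def2-SVP//B3LYP-D3(BJ)/def2-SVP in the gas phase that comes to -3.0 kcal/mol. At B3LYP-D3(BJ)/def2-SVP, in electronic energy, the D3(BJ) dispersion term lowers the barrier, counted from the separated molecules, by 10.9 kcal/mol.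

Now keep the dispersion term and change the basis set, which brings us to B3LYP-D3(BJ)/6-31G(d). Here the step has a barrier in electronic energy above the separated molecules at B3LYP-D3(BJ)/6-31G(d)//B3LYP-D3(BJ)/def2-SVP in the gas phase that comes to 16.8 kcal/mol. The two sides are separated by a reaction energy in electronic energy between the separate, relaxed molecules of the two sides at B3LYP-D3(BJ)/6-31G(d)//B3LYP-D3(BJ)/def2-SVP in the gas phase that comes to -13.8 kcal/mol. Set against B3LYP-D3(BJ)/def2-SVP, B3LYP-D3(BJ)/6-31G(d)//B3LYP-D3(BJ)/def2-SVP moves the barrier, counted from the separated molecules, by 0.6 kcal/mol, which counts as about the same, both in electronic energy in the gas phase.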